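`CC(C)(c1ccc(F)cc1)[C:3]#[CH:7].Cl[B:5](Cl)[Cl:2]`

Notes to self on this one, structures first. The alkyne has its two reacting carbons side by side: C7 is the terminal carbon and carries a hydrogen, and C3 is the inner one, joined to a quaternary carbon that bears two methyl groups and a para-fluorophenyl ring. The other reactant is boron trichloride, a neutral boron with three chlorines, and the one labelled Cl2 is the chlorine that changes partner. The whole reaction as drawn: `CC(C)(c1ccc(F)cc1)[C:3]#[CH:7].Cl[B:5](Cl)[Cl:2]>>CC(C)(c1ccc(F)cc1)/[C:3](=[CH:7]/[Cl:2])[B:5](Cl)Cl`. The step drawn here, read from left to right, is a haloboration of an alkyne, boron and the halogen adding to one side over four centres.

The left side is two separate molecules, the alkyne and the boron halide. The right side is one molecule, an alkene carrying a dichloroboryl group. The four atoms in play are C3, C7, B5 and Cl2. C3-B5 forms, which places boron on the inner carbon, next to the quaternary centre. C7-Cl2 forms, which places the chlorine on the terminal carbon. B5-Cl2 breaks, and that is the one bond lost outright. Two bonds form and one breaks, and the carbon-carbon link is kept: C3-C7 drops to a double bond. Boron has three bonds on each side of the arrow, having traded Cl2 for C3. The drawing also fixes the geometry of the product alkene: across C3-C7, Cl2 stands trans to the quaternary carbon and cis to B5.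

In this class two molecules become one; each reaction energy is the difference between the separate, relaxed molecules of the two sides: what the product side has, less what the reactant side has; a single level serves throughout, B3LYP-D3(BJ)/def2-SVP in the gas phase, for geometries and harmonic frequencies too. This step has an electronic reaction energy of -19.8 kcal/mol; with zero-point energy it stands at -17.1 kcal/mol: a correction of +2.7 kcal/mol. Zero-point energy is what vibrations hold even at absolute zero, and the correction is its change from the reactant side to the product side; two molecules end as one, so free motion has turned into further vibrations, and the product side holds more zero-point energy. Leaving the class aside and counting all 30,156 computed steps in which two molecules become one, none larger than 28 non-hydrogen atoms, the median correction is +4.5 kcal/mol, four in five from +3.4 kcal/mol to +5.6 kcal/mol; for a similar step of a class not counted here the rule by the count of molecules says: add 4.5 kcal/mol to its electronic reaction energy; margin 1.1 kcal/mol. That count is mostly of cycloadditions, though, and a whole class of any kind can lie outside its margin. Taken by itself, this class has 87 counted steps with a median correction of +2.7 kcal/mol, and +2.4 kcal/mol to +3.0 kcal/mol holds four in five; this step's own correction lies inside that range. On a further step of the class the estimate of the reaction energy with zero-point energy is its electronic reaction energy plus 2.7 kcal/mol, with a margin of 0.3 kcal/mol, that range's farthest reach from its median, which covers at least four in five of the counted steps; what the margin covers is the correction's spread, not the error of a reaction energy. Worked on this step, the rule by the count of molecules gives -15.3 kcal/mol; the calculation has -17.1 kcal/mol; the two lie 1.8 kcal/mol apart, outside the count's margin of 1.1 kcal/mol. With the class's median, -19.8 kcal/mol plus 2.7 kcal/mol, the estimate for this step, -17.1 kcal/mol, meets the computed value to the tenth; of the two the class's rule lands nearer.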